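`O=[C:2]=[CH:3]Br.Clc1ccccc1[CH:1]=[O:5]>>O=[C:2]1[C@H:3](Br)[C@@H:1](c2ccccc2Cl)[O:5]1`

`O=[C:2]=[CH:3]Br.FC(F)(F)c1cccc([CH:1]=[O:5])c1>>O=[C:2]1[C@H:3](Br)[C@@H:1](c2cccc(C(F)(F)F)c2)[O:5]1`

As drawn, from left to right, either reaction is a [2+2] cycloaddition of a ketene with a carbonyl compound to a beta-lactone.

Both reactions start from the same ketene, bromoketene. Its central carbon C2 carries the ketene oxygen and is doubly bonded to C3, and C3 carries one bromine and one hydrogen. The other molecule in each case is a substituted benzaldehyde, with the formyl carbon C1 doubly bonded to the oxygen O5. Two bonds form, in the same way in both reactions: C3-C1, from the bromine-bearing carbon of the ketene to the formyl carbon, and C2-O5, from the central carbon of the ketene to the aldehyde oxygen. No bond is drawn as breaking outright. C3-C2 drops to a single bond, and C1-O5 drops to a single bond.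

The group that differs is the aryl group on C1. In the 2-chlorophenyl member it is a benzene ring with a chlorine atom on the ring carbon next to the one bonded to C1. In the 3-(trifluoromethyl)phenyl member it is a benzene ring with a trifluoromethyl group, and one ring carbon stands between the carbon bearing that group and the carbon bonded to C1. The aryl group thus sits directly on an atom at which a new bond forms, while the chlorine and the trifluoromethyl group stand out on the ring, away from the reacting atoms.

The product of each reaction is a beta-lactone with a four-membered ring. That ring runs from C1 through C3 and C2 to O5 and back to C1, with the carbonyl oxygen on C2, the bromine on C3 and the aryl group on C1.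

The geometries come from B3LYP-D3(BJ)/def2-SVP for both levels; the kind of energy and the medium stay the same throughout: electronic energy, in the gas phase; two barriers that lie 1.0 kcal/mol or less apart count as too close to call; for either member a barrier is the height above the separated molecules.

At B3LYP-D3(BJ)/def2-SVP one finds a barrier of 10.1 kcal/mol for the 2-chlorophenyl member and of 11.5 kcal/mol for the 3-(trifluoromethyl)phenyl member, a gap of 1.4 kcal/mol with the 2-chlorophenyl member as the lower.

At ωB97M-V/def2-TZVP, the 2-chlorophenyl member has a barrier of 16.8 kcal/mol and the 3-(trifluoromethyl)phenyl member one of 18.2 kcal/mol; the gap is 1.4 kcal/mol, and the lower barrier is the 2-chlorophenyl member's.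

Going from B3LYP-D3(BJ)/def2-SVP to ωB97M-V/def2-TZVP, the barrier of the 2-chlorophenyl member moves by +6.7 kcal/mol, that of the 3-(trifluoromethyl)phenyl member by +6.7 kcal/mol; the gap, the 3-(trifluoromethyl)phenyl member's barrier less the 2-chlorophenyl member's, stays at +1.4 kcal/mol: unchanged to the tenth.

Across 461 counted pairs of 357 reactions in this class, a single barrier moves by a median of 4.7 kcal/mol, the gap of a pair by a median of 0.7 kcal/mol, signs left aside; eight of ten gaps stay within 1.5 kcal/mol; of the 338 pairs whose gap is called at B3LYP-D3(BJ)/def2-SVP, the order at ωB97M-V/def2-TZVP is the same in 306, the reverse in 4 and too close to call in 28; the count takes in this pair too.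

When a further pair of the class is taken up, the gap at B3LYP-D3(BJ)/def2-SVP carries over to ωB97M-V/def2-TZVP as it is, within 1.5 kcal/mol in eight cases of ten; a barrier by itself moves by 4.7 kcal/mol in the median, at least twice as far as a gap (0.7 kcal/mol); what is counted is what the change of level does to a pair's gap, not the error of either level.

This pair's own move of the gap, 0.0 kcal/mol, lies within the 1.5 kcal/mol that covers eight cases of ten; the pair's order holds: the 2-chlorophenyl member has the lower barrier at B3LYP-D3(BJ)/def2-SVP and at ωB97M-V/def2-TZVP.

How often such an estimate holds was counted on some computed cases of the class; for further cases it may hold less often.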